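Question: for the step `COC(=O)C[N+:4](=[CH2:9])[O-:3].COC[CH:2]=[CH2:1]>>COC[C@H:2]1[CH2:9][N:4](CC(=O)OC)[O:3][CH2:1]1`, where does the transition state lie, how high is the barrier, and what energy separates the two ends of the path?

Two bonds form, C9-C2 and O3-C1. No bond breaks as drawn, but C9-N4 drops to a single bond and C2-C1 drops to a single bond. N4-O3 is drawn as a single bond on both sides and stays in the new ring.

The structures show where these atoms sit. In `COC(=O)C[N+:4](=[CH2:9])[O-:3]`, N4 carries the positive charge and O3 the negative one. C9 is the methylene end joined to N4 by the double bond, and the third group on N4 is a methylene bearing the ester group. In `COC[CH:2]=[CH2:1]`, C1 is the terminal methylene of the alkene and C2 carries the methoxymethyl group. The product `COC[C@H:2]1[CH2:9][N:4](CC(=O)OC)[O:3][CH2:1]1` has a ring of five atoms, which runs C2, C9, N4, O3, C1 and back to C2. N4 and O3 carry no formal charge there, N4 keeps its ester-bearing methylene, and C2 keeps the methoxymethyl group and is drawn as a stereocentre.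

The step drawn here, read from left to right, is a 1,3-dipolar cycloaddition of a nitrone to an alkene. The path runs in one stage. The transition state treated here is the exo one, and its reacting atoms form a ring of five atoms.

The structures settle what is linked to what. The energies and the progress of the bonds remain open, and they have to come from the calculation. Unless something else is named, an energy here is an electronic energy at B3LYP-D3(BJ)/def2-SVP in the gas phase and a barrier is counted from the complex of the two partners. Also, bond orders are Wiberg bond orders in the IAO basis.

Take the pairs C9 with C2 and O3 with C1: at 1% of the stretch of the path in which the bonds change, the electronic energy at B3LYP-D3(BJ)/def2-SVP in the gas phase is 3.5 kcal/mol above the complex of the two partners, with C9-C2 at 2.77 Å (bond order 0.06), O3-C1 at 2.55 Å (0.07).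

Where does the transition state lie? The transition state is reached at 48% of the stretch of the path in which the bonds change.

How high is the barrier at that point? The calculation puts it at a barrier of 12.1 kcal/mol at B3LYP-D3(BJ)/def2-SVP in the gas phase, in electronic energy, above the complex of the two partners. Right beside it stands a barrier of 15.5 kcal/mol at ωB97M-V/def2-TZVP//B3LYP-D3(BJ)/def2-SVP in the gas phase, in electronic energy, above the complex of the two partners.

How far have the forming bonds come at the transition state? The two forming bonds have made 38% of their change in bond order at the transition state, on average: by that measure (under 40% early, over 60% late) it is early; where it lies on the way, in per cent of the stretch, is another measure.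

The same two pairs, C9 with C2 and O3 with C1, are the ones to read next: at 49% of the stretch of the path in which the bonds change, the electronic energy at B3LYP-D3(BJ)/def2-SVP in the gas phase is 12.1 kcal/mol above the complex of the two partners, with C9-C2 at 2.16 Å (bond order 0.41), O3-C1 at 2.11 Å (0.37).

At 49% of that stretch the path is not yet at its end: the energy there lies 39.1 kcal/mol above the minimum at the product end of the path. For the step as a whole, the computed figure is a -27.0 kcal/mol reaction energy at B3LYP-D3(BJ)/def2-SVP in the gas phase, in electronic energy, between the minima at the two ends of the path.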